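Student: If I take this one saddle point to other levels of theory, how far does its barrier differ from level to level?

Tutor: Two bonds have to be made in `COC(=O)C[N+:4](=[CH2:3])[O-:9].CO[C:8](C)=[CH2:1]>>COC(=O)C[N:4]1[CH2:3][C@@:8](C)(OC)[CH2:1][O:9]1`: C3-C8 and O9-C1. On the way, C3-N4 drops to a single bond and C8-C1 drops to a single bond. Read the atoms off the two sides. C3 is the methylene carbon on N4, O9 is the negatively charged oxygen on that same nitrogen, and N4 also carries the chain with the ester group. In the other molecule, C1 is the methylene end of the double bond, and C8 carries a methyl group and a methoxy group. The drawn product has a five-membered ring that runs through N4, C3, C8, C1 and O9.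

As drawn, from left to right, this step is a 1,3-dipolar cycloaddition of a nitrone to an alkene.

The transition state is exo, and at the saddle point the reacting atoms form a ring of five atoms. That saddle point and the minima on both sides were optimised at B3LYP-D3(BJ)/def2-SVP, and each other level is a single point on those geometries. Two things are open. What does each change of level do to the barrier? And how high is the barrier at each level?

Unless something else is named, an energy here is an electronic energy at B3LYP-D3(BJ)/def2-SVP in the gas phase and a barrier is counted from the separated molecules.

Take the shifts before the barriers, and start with the level that swaps the basis set alone. Set against B3LYP-D3(BJ)/def2-SVP, B3LYP-D3(BJ)/6-31G(d)//B3LYP-D3(BJ)/def2-SVP moves the barrier, counted from the separated molecules, by 0.5 kcal/mol: the two values count as about the same; both barriers are in electronic energy in the gas phase. Now change the functional and keep the basis set of the geometry's level. Set against B3LYP-D3(BJ)/def2-SVP, PBE0-D3(BJ)/def2-SVP//B3LYP-D3(BJ)/def2-SVP moves the barrier, counted from the separated molecules, by 0.4 kcal/mol: the two values count as about the same; both barriers are in electronic energy in the gas phase. Keep that second functional and change the basis set. Set against B3LYP-D3(BJ)/def2-SVP, PBE0-D3(BJ)/def2-TZVP//B3LYP-D3(BJ)/def2-SVP raises the barrier, counted from the separated molecules, by 5.5 kcal/mol; both barriers are in electronic energy in the gas phase. The last step in this series is a third functional on the original basis set. Set against B3LYP-D3(BJ)/def2-SVP, ωB97X-D/def2-SVP//B3LYP-D3(BJ)/def2-SVP raises the barrier, counted from the separated molecules, by 3.0 kcal/mol; both barriers are in electronic energy in the gas phase.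

Now the barriers themselves. The barrier in electronic energy above the separated molecules in the gas phase, always with the saddle point and the minima on both sides as optimised at B3LYP-D3(BJ)/def2-SVP, comes to 15.1 kcal/mol at B3LYP-D3(BJ)/def2-SVP, 14.6 kcal/mol at B3LYP-D3(BJ)/6-31G(d), 14.7 kcal/mol at PBE0-D3(BJ)/def2-SVP, 20.6 kcal/mol at PBE0-D3(BJ)/def2-TZVP and 18.1 kcal/mol at ωB97X-D/def2-SVP.

What about the whole step, from the two reactants to the ring? The calculation puts it at a reaction energy of -27.2 kcal/mol in electronic energy between the separate, relaxed molecules of the two sides at B3LYP-D3(BJ)/def2-SVP in the gas phase. Beside that stands a reaction energy of -29.8 kcal/mol in electronic energy between the separate, relaxed molecules of the two sides at B3LYP-D3(BJ)/6-31G(d)//B3LYP-D3(BJ)/def2-SVP in the gas phase. The next entry is a reaction energy of -33.8 kcal/mol in electronic energy between the separate, relaxed molecules of the two sides at PBE0-D3(BJ)/def2-SVP//B3LYP-D3(BJ)/def2-SVP in the gas phase. Then comes a reaction energy of -27.7 kcal/mol in electronic energy between the separate, relaxed molecules of the two sides at PBE0-D3(BJ)/def2-TZVP//B3LYP-D3(BJ)/def2-SVP in the gas phase. The series closes with a reaction energy of -33.5 kcal/mol in electronic energy between the separate, relaxed molecules of the two sides at ωB97X-D/def2-SVP//B3LYP-D3(BJ)/def2-SVP in the gas phase. Endo and exo go by the alkene's methyl group here, and not by its ether group.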